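Which bonds have to be made and which have to be broken in `[BH3-:4][NH3+:6].C/[N:7]=[CH:1]/c1ccoc1>>[BH2:4][NH2:6].C[NH:7][CH2:1]c1ccoc1`? As drawn, from left to right, this step is a transfer of two hydrogens from an amine borane to an imine. H6-N7 and H4-C1 are the two new bonds, and H6-N6 and B4-H4 are the two that break.

What is each molecule? The amine borane `[BH3-:4][NH3+:6]` has only two heavy atoms, boron B4 and nitrogen N6, joined to each other. It is drawn with a formal negative charge on B4 and a formal positive charge on N6. Each of these atoms carries three hydrogens: H4 is one of the three on B4, and H6 is one of the three on N6.

The imine `C/[N:7]=[CH:1]/c1ccoc1` has its double bond between C1 and N7. What sits at the two ends of that bond? N7 bears a methyl group and carries no hydrogen. C1 bears one hydrogen and a furan ring, a five-membered ring with one oxygen, attached through a ring carbon that is not a neighbour of that oxygen. None of the ring's bonds stands among those that change.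

Where do the two hydrogens end up? H4 passes from B4 to C1, H6 passes from N6 to N7, and C1-N7 drops to a single bond. In the new molecule `C[NH:7][CH2:1]c1ccoc1`, N7 bears its methyl group and the former H6, and C1 bears the furan ring, the former H4 and the hydrogen it already had. The other product, `[BH2:4][NH2:6]`, keeps B4 and N6 bonded to each other, each with two hydrogens, and it is drawn uncharged.

Electronic energies in the gas phase, barriers from the separated molecules; both levels on geometries from B3LYP-D3(BJ)/def2-SVP. This step's barrier is 7.0 kcal/mol at B3LYP-D3(BJ)/def2-SVP and 14.0 kcal/mol at ωB97M-V/def2-TZVP: it moves by +7.0 kcal/mol. Of its class 52 steps are computed alike: for them that move has a median of +7.1 kcal/mol, and eight of ten lie between +6.5 kcal/mol and +8.6 kcal/mol: this step lies inside that span. A next step of this class computed alike: its barrier at B3LYP-D3(BJ)/def2-SVP plus the class's median, give or take 1.5 kcal/mol, is what to expect at ωB97M-V/def2-TZVP: it held in eight of ten or more of these steps. On this step itself 7.0 kcal/mol with the median added gives 14.1 kcal/mol, 0.1 kcal/mol from the 14.0 kcal/mol at ωB97M-V/def2-TZVP: within that allowance; with nothing added the two barriers lie 7.0 kcal/mol apart; this step is itself among the 52 steps counted.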